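In `CC(C)/[CH:9]=[S+:5]/[O-:3]` an isopropyl group and one hydrogen sit on C9, the carbon doubly bonded to S5; S5 carries a formal positive charge, and O3, bound to S5, a formal negative one. In `C1CC([CH:6]=[CH2:4])C1` a cyclobutyl group sits on C6, and C6 is doubly bonded to C4, a methylene end. The two molecules combine as `CC(C)/[CH:9]=[S+:5]/[O-:3].C1CC([CH:6]=[CH2:4])C1>>CC(C)[C@@H:9]1[S:5][O:3][C@H:6](C2CCC2)[CH2:4]1`. The step drawn here, read from left to right, is a 1,3-dipolar cycloaddition of a sulfine (a thiocarbonyl oxide) to an alkene. Two new bonds appear in the drawing, C9-C4 and O3-C6, and they close a five-membered ring of C9, S5, O3, C6 and C4. C9-S5 drops to a single bond, and C4-C6 drops to a single bond. In the product the isopropyl group stands on C9, beside S5, and the cyclobutyl group on C6, beside O3.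

The saddle point and the minima on both sides were optimised at B3LYP-D3(BJ)/def2-SVP. At the saddle point the reacting atoms form a ring of five atoms, and the transition state is endo. Every other level is a single point on those structures. How high is the barrier, what is the reaction energy, and how far do these numbers differ from level to level? Energies are given in electronic energy at B3LYP-D3(BJ)/def2-SVP in the gas phase, unless something else is named, and a barrier is counted from the separated molecules. For this addition the calculation finds a barrier of 6.7 kcal/mol in electronic energy above the separated molecules at B3LYP-D3(BJ)/def2-SVP in the gas phase. The step as a whole has a reaction energy in electronic energy between the separate, relaxed molecules of the two sides at B3LYP-D3(BJ)/def2-SVP in the gas phase that comes to -47.9 kcal/mol.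

The first single-point level to take up is B3LYP/def2-SVP. It assigns the addition a barrier of 16.3 kcal/mol in electronic energy above the separated molecules at B3LYP/def2-SVP//B3LYP-D3(BJ)/def2-SVP in the gas phase. For the step as a whole it yields a reaction energy in electronic energy between the separate, relaxed molecules of the two sides at B3LYP/def2-SVP//B3LYP-D3(BJ)/def2-SVP in the gas phase that comes to -39.7 kcal/mol. Set against B3LYP-D3(BJ)/def2-SVP, B3LYP/def2-SVP//B3LYP-D3(BJ)/def2-SVP raises the barrier, counted from the separated molecules, by 9.6 kcal/mol, both in electronic energy in the gas phase.

Next comes a level with another functional and another basis set, ωB97X-D/6-311+G(d,p). The addition there has a barrier of 14.8 kcal/mol in electronic energy above the separated molecules at ωB97X-D/6-311+G(d,p)//B3LYP-D3(BJ)/def2-SVP in the gas phase. The step as a whole shows a reaction energy in electronic energy between the separate, relaxed molecules of the two sides at ωB97X-D/6-311+G(d,p)//B3LYP-D3(BJ)/def2-SVP in the gas phase that comes to -46.0 kcal/mol. Set against B3LYP-D3(BJ)/def2-SVP, ωB97X-D/6-311+G(d,p)//B3LYP-D3(BJ)/def2-SVP raises the barrier, counted from the separated molecules, by 8.2 kcal/mol, both in electronic energy in the gas phase. Outside that comparison, ωB97M-V/def2-TZVP, which benchmarks usually find more accurate, gives this step a barrier of 17.7 kcal/mol and a reaction energy of -39.0 kcal/mol on the same geometries.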